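The bonds to look at in `[H]/N=[C:7](/C)[CH2:1][C:4]#[CH:3]>>[H]/N=[C:7](\C)[CH:3]=[C:4]=[CH2:1]` are C7-C3, which has to be made, and C7-C1, which has to be broken. The steps of its class are taken from two public data sets and computed anew: those in which the same pattern of bonds between the same elements forms, breaks and changes in order. What is the reactant? It is an open chain with an imine at one end and a terminal alkyne at the other. C7 is the imine carbon: it carries a double bond to a nitrogen, and that nitrogen bears one hydrogen. C7 also carries a methyl group and a single bond to C1. C1 is a methylene carbon with two hydrogens, and it joins C7 to C4. C4 bears no hydrogen and is triply bonded to C3, the terminal alkyne carbon, which bears one hydrogen. No charge is drawn on any atom, and the reactant as drawn has no ring. So what has to happen? The imine carbon C7 is bound to C1 on the left of the arrow and to C3 on the right. The methyl group and the nitrogen remain on C7 on both sides. How do the bonds inside the three-carbon unit change? C1-C4, a single bond in the reactant, rises to a double bond. C3-C4, a triple bond in the reactant, is a double bond in the product. Does any hydrogen shift? None does. At the saddle point the reacting atoms C7, C1, C4 and C3 form a ring of four atoms. The product is an allene: C4 now stands between two double bonds, C3 bears C7 and one hydrogen, and C1 is a terminal methylene carbon. Counted from the minimum at the reactant end of the path: electronic energies, gas phase, geometries from B3LYP-D3(BJ)/def2-SVP throughout. Between M06-2X/def2-TZVP and ωB97M-V/def2-TZVP this step's barrier moves by +1.4 kcal/mol: from 82.5 kcal/mol to 83.9 kcal/mol. Its class, 32 steps computed alike, has a median of +1.2 kcal/mol for that change, with eight of ten from -1.4 kcal/mol to +1.7 kcal/mol: this step lies inside that span. What to allow for on a next step of this class computed alike: 2.6 kcal/mol around the barrier at M06-2X/def2-TZVP with the class's median added, as in eight of ten or more of these steps. For this step the sum is 83.7 kcal/mol and the barrier at ωB97M-V/def2-TZVP 83.9 kcal/mol: 0.2 kcal/mol apart, within the allowance; with nothing added the two barriers lie 1.4 kcal/mol apart; this step is one of the 32 steps counted.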